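Read as drawn, the two reactants are `C=[C:9]=[CH:6]C` and `N[CH:1]=[O:4]`. C9 is the central carbon of the cumulated system, doubly bonded on one side to an unlabelled methylene end and on the other to C6. C6 bears a hydrogen and a methyl group. In the second reactant C1 is the carbonyl carbon, with one hydrogen and an amino group on it, and O4 is the carbonyl oxygen. The product `C=[C:9]1[CH:1](N)[O:4][CH:6]1C` is a ring of four atoms, C9, C1, O4 and C6, with the methylene end left outside the ring as a double bond on C9.

Setting the two drawings side by side gives the list of changes. C9-C1 forms and C6-O4 forms. C6-C9 drops to a single bond, and C1-O4 drops to a single bond. No bond is lost outright, and the four reacting atoms are the four ring atoms of the saddle point.

What would one expect from the structures alone? The forecaster reasoned that a four-centre union of two double bonds should be orbitally unfavourable and therefore uneven in its two new bonds. It thought that C9 and C1 were both electrophilic carbons, and that the amino group would push electron density onto O4. The forecaster concluded that the carbon-carbon contact would be driven by allylic radical character developing at C9 (a mistaken placement, since any such character would lie on C6 and the methylene end), while the oxygen would approach C6 with a weaker hold. It therefore expected the carbon-carbon bond to be the further along of the two, and it expected the carbon-oxygen distance to be the longer one. For the barrier, the forecaster argued that giving up the carbonyl double bond and the amide conjugation for a four-membered ring should be costly.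

The geometry comes next. The calculation places C9-C1 at 1.90 Å at the transition state and C6-O4 at 2.09 Å. For the carbon-carbon distance, the forecast of 2.00 Å for C9-C1 came out 0.10 Å too long, which counts as a hit. For the carbon-oxygen distance, the forecast of 2.15 Å for C6-O4 came out 0.06 Å too long, which counts as a hit.

How far has each bond come? A word on terms: by bond order is meant the Wiberg bond order in the IAO basis, by charge the IAO charge, at B3LYP-D3(BJ)/def2-SVP on the data set's geometries. On that footing the calculation gives a bond order of 0.46 for C9-C1 at the transition state and a bond order of 0.32 for C6-O4. Expressed as shares of the whole change, C9-C1 stands at 48% of its change in bond order, and C6-O4 stands at 35% of its change in bond order. The blind forecast that C9-C1 would be further along than C6-O4 at the transition state has the numbers leaning in its favour: they put C9-C1 ahead, though not by enough on every measure for a firm call. The two weakening bonds are described by a bond order of 1.29 for C6-C9 at the transition state and a bond order of 1.22 for C1-O4. On the position of the saddle point between the two sides, on average the two forming bonds stand at 42% of their change in bond order, and the transition state is central.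

Where does the charge sit on the four ring atoms? The calculation gives a charge of -0.61 e on O4 at the transition state and a charge of 0.30 e on C1 on the carbonyl pair. On the other pair it gives a charge of -0.12 e on C9 and a charge of 0.08 e on C6.

Only now the energies, with their convention: barriers are counted from the separate reactants, each as the data set optimised it on its own; unless something else is named they are given in electronic energy, in the gas phase, at B3LYP-D3/TZVP. The energies are the RGD1 data set's own, at B3LYP-D3/TZVP; the set assigned the saddle point to this reaction with a trained classifier and reports no path followed from it at a DFT level; bond orders and charges are ours, at B3LYP-D3(BJ)/def2-SVP on the data set's geometries. The calculation gives a barrier of 57.4 kcal/mol in electronic energy at B3LYP-D3/TZVP in the gas phase (above the separate reactants, each as the data set optimised it on its own). Against this value, the blind forecast of 42.0 kcal/mol for the barrier in electronic energy at B3LYP-D3/TZVP in the gas phase (above the separate reactants, each as the data set optimised it on its own) came out 15.4 kcal/mol too low. The comparison of the two sides comes out as a reaction energy of 1.9 kcal/mol in electronic energy at B3LYP-D3/TZVP in the gas phase (between the molecules of the two sides, each as the data set optimised it on its own). For the ring opening back to the two reactants the calculation gives a reverse barrier of 55.5 kcal/mol in electronic energy at B3LYP-D3/TZVP in the gas phase (above the product as the data set optimised it on its own).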